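The part that moves is the link between a carbonyl carbon and an amide nitrogen, and each molecule here carries this link once. In each the step is a turn about the carbon-nitrogen bond in an N-aryl amide. Every bond stays in place through the turn, and start and end are drawn alike. Energies and coordinates were taken from the neural network potential OrbMol v2.

Start with `c1(ccc(cc1)C(C)=O)N1CCC(CC1)[CH2:5][C:2](=[O:1])[NH:3][c:6]1oc2c(n1)ccc(C)c2`, case A. Its carbonyl carbon C2 carries O1 and the methylene C5, which leads to a piperidine ring, and the piperidine nitrogen bears a phenyl ring with an acetyl group at the opposite end. N3 carries H3 and C6, the benzoxazole carbon between that ring's nitrogen and oxygen, with a methyl group on the benzene half. H3 and C6 of case A trade places: H3 is on the side of O1 before the turn, C6 after the turn. C5-C2 of case A turns as well on the way, and the group joined through N3-C6 of case A turns as well.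

Next is `c12C(=O)N(C(=O)c1cccc2)CCC[C:9](=[O:7])[NH:11][c:8]1ccc(Cl)cc1C`, case B. Here C9 carries O7 and a methylene chain that ends at the nitrogen of a phthalimide, between both of its carbonyl groups. N11 carries H11 and C8 of a phenyl ring, with a methyl group on the neighbouring ring carbon and a chlorine opposite C8. The side of O7 of case B is held by C8 before the turn and by H11 after the turn. The group joined through C8-N11 of case B turns as well.

Last is `S(=[O:16])(=O)([C:12]1(CC1)[C:14](=[O:17])[NH:13][c:15]1cc2ccccc2nc1)c1ccccc1`, case C. C14 carries O17 and C12, a cyclopropane carbon that also holds a phenylsulfonyl group, and O16 is an oxygen of that group. N13 carries H13 and C15, a carbon in the nitrogen-bearing half of a quinoline. Before the turn C15 of case C stands on the side of O17, and after the turn H13 does. C14-C12 of case C turns as well on the way.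

Set side by side, the nitrogen bears a benzoxazole, a substituted phenyl ring and a quinoline, while the carbonyl carbon bears a methylene, a methylene chain and a cyclopropane carbon. How do the barriers rank?

The scale is gas-phase electronic energy, from the starting minimum. Reading the energies, we have a climb of 10.6 kcal/mol to the saddle point for case A and a climb of 15.9 kcal/mol to the saddle point for case C. Alongside them stands a saddle point 21.5 kcal/mol above the start for case B. A single starting conformer stands behind each barrier. The end minus the start of case A is 0.0 kcal/mol, too little to call one the lower. The end of case B lies 2.9 kcal/mol above the start. The second minimum of case C sits 8.3 kcal/mol above the first. The barriers rise in the order case A, case C, case B.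

Bond lengths along the turn come next, in the order of the drawings. At the transition state C2-N3 of case A comes to 1.46 Å; it is 1.39 Å before the turn and 1.39 Å after the turn. The potential aims to copy ωB97M-V in def2-TZVPD. Before the turn C9-N11 of case B is 1.37 Å, at the transition state 1.44 Å, after the turn 1.36 Å. A single way over the top was found for each molecule, and others may exist. C14-N13 of case C moves from 1.36 Å through 1.43 Å at the saddle to 1.37 Å. At the saddle point the distance H13···O16 of case C comes to 3.1 Å; it is 1.9 Å before the turn and 3.9 Å after the turn. The molecules differ in more than the groups next to the axis.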